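`COC(=O)C[C:8](C)([CH3:9])[S@:5](C)=[O:1]`

Which hydrogen does O1 take when the sulfur leaves carbon?

I start from the molecule: `COC(=O)C[C:8](C)([CH3:9])[S@:5](C)=[O:1]`. S5 carries O1 and a methyl group, and S5 is bonded to C8. C8 is a carbon with four carbon and sulfur neighbours: two methyl groups, S5, and a methylene group that leads on to the ester group. Hydrogens stand on both kinds of carbon next to C8. That is the fork.

I write out each branch. The methyl hydrogen path is `COC(=O)C[C:8](C)([CH3:9])[S@:5](C)=[O:1]>>COC(=O)C[C:8](C)=[CH2:9].C[S:5][OH:1]`. Here H9-O1 forms, H9-C9 breaks, C8-S5 breaks, S5-O1 drops to a single bond, and C9-C8 rises to a double bond. The methylene hydrogen path is `COC(=O)[CH2:3][C:8](C)(C)[S@:5](C)=[O:1]>>COC(=O)[CH:3]=[C:8](C)C.C[S:5][OH:1]`. Here H3-O1 forms, H3-C3 breaks, C8-S5 breaks, S5-O1 drops to a single bond, and C3-C8 rises to a double bond. Each branch forms one bond and breaks two. The sulfur fragment is the same in both. The branches differ in the carbon that gives up its hydrogen, C9 or C3, and C3 is the one that carries the ester group.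

I need a measure for the bonds: bond orders are Wiberg bond orders in the IAO basis, at B3LYP-D3(BJ)/def2-SVP. Now I fix the questions. How far has each bond come at each transition state? How high is each barrier? What tells the two transition states apart?

I take the methyl hydrogen path now. The calculation has lengths of 1.29 Å for H9-O1 and 1.32 Å for H9-C9 and 2.51 Å for C8-S5 at the transition state of the methyl hydrogen path. For the hydrogen in transit, H9-O1 has made 48% of its change in bond order, and H9-C9 has made 49% of its change in bond order. For the bond to sulfur, C8-S5 has made 57% of its change in bond order.

I move to the methylene hydrogen path. The optimised structure has lengths of 1.23 Å for H3-O1 and 1.39 Å for H3-C3 and 2.26 Å for C8-S5 at the transition state of the methylene hydrogen path. For its hydrogen, H3-O1 has made 52% of its change in bond order, and H3-C3 has made 54% of its change in bond order. For its bond to sulfur, C8-S5 has made 36% of its change in bond order.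

Both geometries stand. Now the heights.

The level is ωB97M-V/def2-TZVP//B3LYP-D3(BJ)/def2-SVP in the gas phase, the energies are given in electronic energy and a barrier is counted from the reactant at its lowest located minimum, unless something else is named. Setting the two paths side by side, from the methylene hydrogen path to the methyl hydrogen path the barrier in electronic energy above the reactant at its lowest located minimum at ωB97M-V/def2-TZVP//B3LYP-D3(BJ)/def2-SVP in the gas phase goes up by 9.9 kcal/mol, from 25.7 kcal/mol to 35.6 kcal/mol. With both barriers on the table, the methylene hydrogen path is favoured over the methyl hydrogen path, of the paths computed. I check the second pair of barriers too: the barrier in electronic energy above the reactant at its lowest located minimum at B3LYP-D3(BJ)/def2-SVP in the gas phase on the methylene hydrogen path, 15.9 kcal/mol, is lower than that on the methyl hydrogen path, 24.3 kcal/mol. And what of the two sides of each reaction? In the calculation, the reaction energy in electronic energy between the separate, relaxed molecules of the two sides at ωB97M-V/def2-TZVP//B3LYP-D3(BJ)/def2-SVP in the gas phase on the methyl hydrogen path, 19.0 kcal/mol, is higher than that on the methylene hydrogen path, 15.2 kcal/mol.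

I go back to the transition states, one question at a time. Where do they stand on their paths? Here the transition state is central in both paths. How do the two bonds to the moving hydrogen compare within each path? For the methyl hydrogen, at the transition state of the methyl hydrogen path, H9-C9 and H9-O1 are about equally far along. For the methylene hydrogen, H3-C3 and H3-O1 are about equally far along at the transition state of the methylene hydrogen path.

Next I look at the bond to sulfur on the methylene hydrogen path. Against the two bonds to hydrogen, at the transition state of the methylene hydrogen path, C8-S5 is less advanced than H3-O1, and at the transition state of the methylene hydrogen path, C8-S5 is less advanced than H3-C3.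

Now I set that one bond across the two paths. By bond order, the share of its change in bond order that C8-S5 has made at the transition state of the methyl hydrogen path, 57%, is larger than that at the transition state of the methylene hydrogen path, 36%. By distance, C8-S5 at the transition state of the methylene hydrogen path, 2.26 Å, is shorter than that bond at the transition state of the methyl hydrogen path, 2.51 Å.

Does the barrier go along with the C8-S5 distance at the transition state?

In this pair the lower barrier in electronic energy above the reactant at its lowest located minimum at ωB97M-V/def2-TZVP//B3LYP-D3(BJ)/def2-SVP in the gas phase goes with the shorter C8-S5 distance at the transition state.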